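Which bonds change in the step below, how far is its barrier corrected, and what margin belongs with that correction on a further reaction of the same class? The reaction as drawn is `c1cc(/[CH:1]=[CH:4]/[CH2:7][SiH3:8])co1>>c1cc([C@@H:1]([SiH3:8])[CH:4]=[CH2:7])co1`. The step drawn here, read from left to right, is a 1,3-silyl shift of an allylsilane.

On the left, the reacting carbons form a three-atom chain, C1, C4 and C7, and each end of it carries one group beyond hydrogen. C1 is bonded to a furan ring, a five-membered ring of four carbons and one oxygen, and holds one hydrogen. The ring carbon that bears C1 is a beta position: it is not itself bonded to the oxygen, and one of its two ring neighbours is. C4, the middle atom, holds one hydrogen and no other group. C1 and C4 are joined by a double bond, drawn trans, with the ring on C1 and C7 on C4 on opposite sides. C7 is a methylene carbon with two hydrogens, and a single bond joins it to Si8. Si8 is the silicon of a silyl group: beyond C7, its only neighbours are three hydrogens. The one oxygen of the molecule lies in the ring.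

Four bonds change, all among C1, C4, C7 and Si8. Si8-C7 breaks. Si8-C1 forms. C7-C4 rises to a double bond. C4-C1 drops to a single bond. None of the ring's bonds stands among these four, and the three hydrogens on Si8 stay where they are. The product is an isomer of the reactant. Its C1 now bears the ring, one hydrogen, the silyl group and a new vinyl group of C4 and C7, with C7 as the terminal methylene. C1 is a stereocentre, drawn as one configuration.

Both barriers count from the reactant at its lowest located minimum, at B3LYP-D3(BJ)/def2-SVP in the gas phase, with geometries and harmonic frequencies of that level; in this class one molecule passes through the saddle point. The energy that vibrations keep at absolute zero, the zero-point energy, differs between starting point and saddle point: that difference is added. In electronic energy 50.1 kcal/mol, with zero-point energy 48.9 kcal/mol: this reaction's correction comes to -1.2 kcal/mol. Four in five of 145 counted reactions of the class show a correction from -1.3 kcal/mol to -0.9 kcal/mol, median -1.1 kcal/mol. What to try on a further reaction of the class: take off 1.1 kcal/mol, allow a margin of 0.2 kcal/mol; at least four cases in five stayed inside that. Here: 49.0 kcal/mol with the median correction, 48.9 kcal/mol by the calculation: 0.1 kcal/mol apart, inside the margin.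

How often such an estimate holds was counted on some computed cases of the class; for further cases it may hold less often.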